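`CC(C)[N:6]=[N+:8]=[N-:5].C[C:9]#[C:3]Br`

Question: what changes in the addition of the alkyne `CC#CBr` to an organic azide when the group on N6 is isopropyl, as in `CC(C)[N:6]=[N+:8]=[N-:5]`, and when it is tert-butyl, as in `CC(C)(C)N=[N+]=[N-]`?

The single change is one methyl group on the carbon attached to N6: the isopropyl group has a hydrogen in that place. For the isopropyl member the step is `CC(C)[N:6]=[N+:8]=[N-:5].C[C:9]#[C:3]Br>>CC(C)[n:6]1[n:8][n:5][c:3](Br)[c:9]1C`, and the tert-butyl member differs from it in that one group alone. N6 gains a bond in this step, N6-C9, to the alkyne carbon that carries the methyl group. The varied group therefore stands directly on a reacting atom. The other new bond, N5-C3, joins the terminal nitrogen of the azide to the carbon that carries bromine, and the five-membered ring of the triazole closes. That leaves these questions open. How high is the barrier in each member? How long is each new bond at the transition state, and how far has each come? Where does the step end?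

For the energies, barriers are counted from the separated molecules; unless something else is named they are given in electronic energy, in the gas phase, at ωB97M-V/def2-TZVP//B3LYP-D3(BJ)/def2-SVP. Set side by side, going from the tert-butyl member to the isopropyl member lowers the barrier in electronic energy above the separated molecules at ωB97M-V/def2-TZVP//B3LYP-D3(BJ)/def2-SVP in the gas phase by 1.7 kcal/mol, from 22.8 kcal/mol to 21.1 kcal/mol. The level of the optimised structures has barriers of its own to place beside these: the barrier in electronic energy above the separated molecules at B3LYP-D3(BJ)/def2-SVP in the gas phase for the isopropyl member, 16.0 kcal/mol, is lower than that for the tert-butyl member, 17.6 kcal/mol.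

Now to the transition state of each member, where the new bonds can be taken one at a time. For what comes next, the bond orders are of Wiberg's kind, in the IAO basis, at B3LYP-D3(BJ)/def2-SVP. The group stands on N6. The bond to ask about now is N6-C9. How long is it in each member? N6-C9 at the transition state of the tert-butyl member, 2.29 Å, is longer than that bond at the transition state of the isopropyl member, 2.22 Å. N5 is the terminal nitrogen, and its partner C3 carries the bromine. What of N5-C3? N5-C3 at the transition state of the isopropyl member, 2.21 Å, is longer than that bond at the transition state of the tert-butyl member, 2.12 Å. Inside one transition state, the two new bonds can be set against each other. N6-C9 at the transition state of the tert-butyl member, 2.29 Å, is longer than N5-C3, 2.12 Å, while N6-C9 at the transition state of the isopropyl member, 2.22 Å, and N5-C3, 2.21 Å, are about the same.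

How far has each bond come in terms of bond order? N6-C9 and N5-C3 are about equally far along at the transition state of the isopropyl member, and at the transition state of the tert-butyl member, N5-C3 and N6-C9 are about equally far along. The two members are about the same in the share of its change in bond order that N6-C9 has made and the share of its change in bond order that N5-C3 has made, all at the transition state. As for the position along the path, the transition state is early in both members.

Both members end in a triazole. The reaction energy in electronic energy between the separate, relaxed molecules of the two sides at ωB97M-V/def2-TZVP//B3LYP-D3(BJ)/def2-SVP in the gas phase for the tert-butyl member, -74.9 kcal/mol, is higher than that for the isopropyl member, -78.1 kcal/mol.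

And the N5-C3 distance at the transition state: does it go along with the barrier in this pair?

In this pair the lower barrier in electronic energy above the separated molecules at ωB97M-V/def2-TZVP//B3LYP-D3(BJ)/def2-SVP in the gas phase goes with the longer N5-C3 distance at the transition state.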